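`[H]/N=[CH:9]/[CH:4]=[N:1]/N`

On C9 of the reactant sit a hydrogen, H9, and a doubly bonded nitrogen that bears one hydrogen of its own. C9 is joined to C4, which carries one hydrogen and a double bond to N1, and N1 carries an amino group. The step as drawn is `[H]/N=[CH:9]/[CH:4]=[N:1]/N>>N=[C:9]=[CH:4][NH:1]N`. Read from the two sides, H9 leaves C9 and ends up on N1, the nitrogen bonded to C4. The C9-H9 bond breaks and the N1-H9 bond forms. C4-C9 rises to a double bond and C4-N1 drops to a single bond, which leaves C9 with two double bonds, one to C4 and one to its nitrogen. At the saddle point the reacting atoms H9, C9, C4 and N1 form a ring of four atoms.

That saddle point and the minima on both sides were optimised at B3LYP-D3(BJ)/def2-SVP, and B3LYP/def2-SVP and ωB97M-V/def2-TZVP enter as single points on those geometries. What does each of these two levels do to the barrier of this step? How high is the barrier at each level, and what energy separates the two ends of the path?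

Unless something else is named, an energy here is an electronic energy at B3LYP-D3(BJ)/def2-SVP in the gas phase, and a barrier is counted from the minimum at the reactant end of the path. For the level that shares its basis set with the geometry's own level, set against B3LYP-D3(BJ)/def2-SVP, B3LYP/def2-SVP//B3LYP-D3(BJ)/def2-SVP moves the barrier, counted from the minimum at the reactant end of the path, by 0.1 kcal/mol, which counts as about the same, both in electronic energy in the gas phase. For the level with another functional and another basis set, set against B3LYP-D3(BJ)/def2-SVP, ωB97M-V/def2-TZVP//B3LYP-D3(BJ)/def2-SVP raises the barrier, counted from the minimum at the reactant end of the path, by 3.1 kcal/mol, both in electronic energy in the gas phase.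

As heights for this one saddle point, with the saddle point and the minima on both sides kept as optimised at B3LYP-D3(BJ)/def2-SVP, the barrier in electronic energy above the minimum at the reactant end of the path in the gas phase comes to 72.9 kcal/mol at B3LYP-D3(BJ)/def2-SVP, 73.1 kcal/mol at B3LYP/def2-SVP and 76.1 kcal/mol at ωB97M-V/def2-TZVP.

The two ends of the path remain to be compared. For this hydrogen shift, the geometry's own level yields a reaction energy in electronic energy between the minima at the two ends of the path at B3LYP-D3(BJ)/def2-SVP in the gas phase that comes to 28.0 kcal/mol. Next stands a reaction energy in electronic energy between the minima at the two ends of the path at B3LYP/def2-SVP//B3LYP-D3(BJ)/def2-SVP in the gas phase that comes to 28.0 kcal/mol. The third entry is a reaction energy in electronic energy between the minima at the two ends of the path at ωB97M-V/def2-TZVP//B3LYP-D3(BJ)/def2-SVP in the gas phase that comes to 24.6 kcal/mol.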